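In `CC[N+:6](=[CH2:1])[CH-:10][C:7]1=[C:5]([CH3:2])CCC1`, nitrogen N6 bears a formal positive charge and three carbon substituents: an ethyl group, the methylene carbon C1, joined to it by a double bond, and C10, which has one hydrogen and a formal negative charge. C10 is attached to C7. The molecule also contains a ring of five carbon atoms. C5 and C7 are both members of this ring and are joined by a double bond. C5 carries the methyl carbon C2, and H2 is one of the hydrogens of that methyl group.

The other side of the step is `CC[N:6]([CH3:1])/[CH:10]=[C:7]1/CCC[C:5]1=[CH2:2]`. There, C1 is a methyl group on N6, the former H2 stands on C1, and C2 is a methylene end on C5. This structure carries no formal charges. Reading the two sides against each other, the H2-C1 bond forms and the H2-C2 bond breaks. C2-C5 rises to a double bond, and so does C7-C10. C5-C7 drops to a single bond, and N6-C1 does the same. As drawn, from left to right, this step is a [1,6] shift of hydrogen from a methyl group, cis to the dipole on the far carbon of the vinyl group, to the methylene end of a vinyl azomethine ylide, giving an N-methyl-1-aminodiene.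

How high is the saddle point of this step? Does one figure describe it when the same structures are taken to other levels of theory? How far does a continuum medium move it? And where does the step end in energy?

Unless the sentence names something else, read every energy as electronic energy at ωB97M-V/def2-TZVP on geometries from B3LYP-D3(BJ)/def2-SVP in the gas phase and every barrier as measured from the reactant at its lowest located minimum. The step has an 8.2 kcal/mol barrier above the reactant at its lowest located minimum, in electronic energy at ωB97M-V/def2-TZVP//B3LYP-D3(BJ)/def2-SVP in the gas phase.

That figure is one of several for the same saddle point. One set of structures, the saddle point and the minima on both sides as optimised at B3LYP-D3(BJ)/def2-SVP, gives a barrier in electronic energy above the reactant at its lowest located minimum in the gas phase of 5.9 kcal/mol at B3LYP-D3(BJ)/def2-SVP, 7.6 kcal/mol at B3LYP/6-31G(d), 6.1 kcal/mol at B3LYP-D3(BJ)/6-31G(d), 6.9 kcal/mol at ωB97X-D/6-311+G(d,p) and 8.2 kcal/mol at ωB97M-V/def2-TZVP. Each of these can be set beside the value from the level of the geometries. From B3LYP-D3(BJ)/def2-SVP to B3LYP/6-31G(d)//B3LYP-D3(BJ)/def2-SVP the barrier, counted from the reactant at its lowest located minimum, rises by 1.7 kcal/mol; both barriers are in electronic energy in the gas phase. In the second comparison, from B3LYP-D3(BJ)/def2-SVP to B3LYP-D3(BJ)/6-31G(d)//B3LYP-D3(BJ)/def2-SVP the barrier, counted from the reactant at its lowest located minimum, moves by 0.2 kcal/mol: the two values count as about the same; both barriers are in electronic energy in the gas phase. In the third, from B3LYP-D3(BJ)/def2-SVP to ωB97X-D/6-311+G(d,p)//B3LYP-D3(BJ)/def2-SVP the barrier, counted from the reactant at its lowest located minimum, moves by 1.0 kcal/mol: the two values count as about the same; both barriers are in electronic energy in the gas phase.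

Four continuum treatments come last, two for each of two solvents. With the first of these, the barrier, counted from the reactant at its lowest located minimum, moves by 0.7 kcal/mol on the way from the gas phase into a conductor-like polarizable continuum model of acetonitrile, at B3LYP-D3(BJ)/def2-SVP, in electronic energy: the two values count as about the same. With the second, the barrier, counted from the reactant at its lowest located minimum, moves by 0.7 kcal/mol on the way from the gas phase into the SMD (solvation model based on density) continuum model of acetonitrile, at B3LYP-D3(BJ)/def2-SVP, in electronic energy: the two values count as about the same. The third treatment brings in the other solvent, and there the barrier, counted from the reactant at its lowest located minimum, moves by 0.4 kcal/mol on the way from the gas phase into a conductor-like polarizable continuum model of toluene, at B3LYP-D3(BJ)/def2-SVP, in electronic energy: the two values count as about the same. With the fourth, the barrier, counted from the reactant at its lowest located minimum, moves by 0.2 kcal/mol on the way from the gas phase into the SMD (solvation model based on density) continuum model of toluene, at B3LYP-D3(BJ)/def2-SVP, in electronic energy: the two values count as about the same.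

The end of the path remains to be placed. The step has a reaction energy that comes to -18.9 kcal/mol between the minima at the two ends of the path, in electronic energy at B3LYP-D3(BJ)/def2-SVP in the gas phase. The step also has a reaction energy that comes to -22.0 kcal/mol between the minima at the two ends of the path, in electronic energy at ωB97M-V/def2-TZVP//B3LYP-D3(BJ)/def2-SVP in the gas phase.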